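On seeing `[H]/N=[CH:2]\[N:9](N)[C:8](=[CH2:7])N` next to `[H]/N=[CH:2]\[CH2:7]/[C:8](N)=[N:9]/N`, the forecaster thought of a shift of the imine carbon C2 from nitrogen to carbon. The drawn structures say what has to happen. N9-C2 breaks. C2-C7 forms. C8-C7 drops to a single bond, and N9-C8 rises to a double bond. The four reacting atoms C2, N9, C8 and C7 make up a ring of four atoms at the transition state.

The forecaster reasoned that a shift through such a small ring would be formally forbidden as a purely pericyclic event. It reasoned that the reaction would go through with separation of charge. The forecaster pictured C2 as an electrophilic carbon that could take up electron density from C7. The two amino groups were expected to make C7 a good nucleophile and to steady the positive charge that should develop, and the forecaster thought that this would ease the climb. The forecaster argued that the tight ring and a geometric mismatch of the orbitals would still make the climb costly. Bond making and bond breaking were expected to run roughly evenly, with the old bond stretched and the new one still long. The forecaster judged that the exchange of bond types should leave the two ends of the path close in energy, or the product somewhat more stable, so that the saddle point should sit near the middle.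

Now to the optimised saddle point, which carries a single imaginary frequency of 478i cm-1. The new carbon-carbon contact comes out as C2-C7 measuring 1.90 Å at the transition state, against C2-C7 measuring 1.51 Å at the product end of the path. The blind forecast of 2.05 Å for C2-C7 at the transition state was 0.15 Å too long, which counts as a hit. The bond that has to go starts with N9-C2 measuring 1.39 Å at the reactant end of the path, and the saddle point has N9-C2 measuring 1.59 Å at the transition state. For this second distance, the forecast of 1.95 Å for N9-C2 was 0.36 Å too long.

How far have the two bonds come by then? A word on conventions: bond orders are Wiberg bond orders in the IAO basis and charges are IAO charges, at B3LYP-D3(BJ)/def2-SVP. By that count C2-C7 has made 58% of its change in bond order at the transition state, while N9-C2 has made 36% of its change in bond order. On this measure bond making runs ahead of bond breaking, so the two are less even than the forecaster expected. In the imaginary mode, C2-C7 makes up 81% of the stretching of the two forming and breaking bonds in the imaginary mode. Averaged over the pair, the two forming and breaking bonds have made 47% of their change in bond order on average at the transition state. On where the saddle point lies along the path, the blind forecast that the transition state would be central holds: this is a central transition state.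

That leaves the energies, and here the level is ωB97M-V/def2-TZVP//B3LYP-D3(BJ)/def2-SVP in the gas phase and the energies are given in electronic energy, unless something else is named; a barrier is counted from the minimum at the reactant end of the path. The product end of the path gives a reaction energy of -7.1 kcal/mol in electronic energy between the minima at the two ends of the path at ωB97M-V/def2-TZVP//B3LYP-D3(BJ)/def2-SVP in the gas phase. The geometry method itself yields a barrier in electronic energy above the minimum at the reactant end of the path at B3LYP-D3(BJ)/def2-SVP in the gas phase that comes to 47.8 kcal/mol. A second functional returns a barrier in electronic energy above the minimum at the reactant end of the path at M06-2X/def2-TZVP//B3LYP-D3(BJ)/def2-SVP in the gas phase that comes to 47.5 kcal/mol. The reference treatment arrives at a barrier in electronic energy above the minimum at the reactant end of the path at ωB97M-V/def2-TZVP//B3LYP-D3(BJ)/def2-SVP in the gas phase that comes to 46.3 kcal/mol. The blind forecast of 42.0 kcal/mol for the barrier in electronic energy above the minimum at the reactant end of the path at ωB97M-V/def2-TZVP//B3LYP-D3(BJ)/def2-SVP in the gas phase was 4.3 kcal/mol too low.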